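In `C[N+:3](=[CH2:6])[N-:8]C(=O)C(F)(F)F`, a methyl group sits on N3, which also carries the methylene carbon C6 by a double bond and N8 by a single bond. N3 bears a formal positive charge and N8 a formal negative charge. N8 carries a trifluoroacetyl group, a carbonyl with a trifluoromethyl group on its carbon. In `CC(=O)[C:4](C)=[CH2:9]`, C4 carries a methyl group and an acetyl group, and a double bond joins it to the methylene carbon C9. The reaction as drawn is `C[N+:3](=[CH2:6])[N-:8]C(=O)C(F)(F)F.CC(=O)[C:4](C)=[CH2:9]>>CC(=O)[C@@:4]1(C)[CH2:6][N:3](C)[N:8](C(=O)C(F)(F)F)[CH2:9]1`.

The step drawn here, read from left to right, is a 1,3-dipolar cycloaddition of an azomethine imine to an alkene.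

Which atoms meet? The three-atom unit C6, N3, N8 offers its two ends to the two ends of the double bond of the alkene. Two bonds form: C6-C4 and N8-C9. The acetyl group and the methyl group stand on C4, and C9 is the methylene end.

What becomes of the two double bonds? C6-N3 drops to a single bond, and C4-C9 drops to a single bond. The product as drawn has no formal charge on N3 or N8.

What does the product look like? `CC(=O)[C@@:4]1(C)[CH2:6][N:3](C)[N:8](C(=O)C(F)(F)F)[CH2:9]1` holds a five-membered ring, with C4, C6, N3, N8 and C9 in that order. C4 now carries four different groups and is drawn with one defined configuration.

All barriers rest on electronic energies from B3LYP-D3(BJ)/def2-SVP; a solvent model enters by single points alone, on the geometries optimised in the gas phase; a barrier is counted from the separated molecules.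

The barrier of this step is 5.1 kcal/mol in a conductor-like polarizable continuum model of acetonitrile, 4.6 kcal/mol in the SMD (solvation model based on density) continuum model of acetonitrile; that makes a shift of -0.5 kcal/mol.

In the class as counted, 247 steps, the barrier shifts by a median of -0.7 kcal/mol, in eight of ten steps by -1.2 kcal/mol to -0.4 kcal/mol; this step belongs to those counted and lies within that span.

For a further step that belongs to this class, take 0.7 kcal/mol off its barrier in the conductor-like model of acetonitrile to estimate the one in the SMD model of acetonitrile; the margin that goes with the estimate is 0.5 kcal/mol, the span's greatest distance from the median; no error of a continuum model is in that margin, only the spread of the shift; with 0.5 kcal/mol of margin on 0.7 kcal/mol, eight cases of ten share the sign of the shift, while its size runs from -1.2 kcal/mol to -0.4 kcal/mol.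

Taking this step as the case, 5.1 kcal/mol less 0.7 kcal/mol is 4.4 kcal/mol; the calculation in the SMD model of acetonitrile gives 4.6 kcal/mol, so that 0.2 kcal/mol lies between the two, inside the margin; with nothing taken off the gap would be 0.5 kcal/mol. On the same geometries the more reliable ωB97M-V/def2-TZVP puts this step's gas-phase barrier 7.3 kcal/mol higher than B3LYP-D3(BJ)/def2-SVP does.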